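Start with the ring as drawn, `C[c:4]1[n:6][nH:3][c:5](=[O:7])[nH:2]1`. It has five members. C5 is a carbonyl carbon that carries O7 outside the ring and sits between two ring nitrogens, N2 and N3, each bearing a hydrogen. N3 is bonded on its other side to N6, a nitrogen with no hydrogen. N6 is bonded to C4, which holds the methyl group and is also joined to N2. The products are `[C-:5]#[O+:7]` and the open chain `[H]/[N:3]=[N:6]/[C:4](C)=[N:2]/[H]`. For that to happen C5 has to let go of both its ring neighbours: C5-N2 breaks and N3-C5 breaks. In the chain that is left, C4-N2 rises to a double bond, C4-N6 drops to a single bond, and N6-N3 rises to a double bond. Carbon monoxide leaves with C5 and O7 still joined, and C5-O7 rises to a triple bond.

What would one make of this from the drawing alone? The forecaster reasoned that cutting two bonds to an amide-type carbon and giving up the ring's delocalization should be costly. On that cost it expected a transition state lying late on the path, with long partial bonds to the departing carbon. The forecaster thought the two breaking bonds were not equivalent. It reasoned that the lone pair on N3, a nitrogen attached to another nitrogen, would be less committed to the carbonyl than the lone pair on N2. The forecaster argued that stretching N3-C5 would let N6-N3 pick up azo character at once, and that this should repay part of the cost. It therefore expected N3-C5 to go before C5-N2, with the path running in two stages inside one barrier crossing. The forecaster also guessed a value for the barrier.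

Now to the computed path, with two conventions set down beforehand. On the energies: unless something else is named, an energy here is an electronic energy at B3LYP-D3(BJ)/def2-SVP in the gas phase, and a barrier is counted from the minimum at the reactant end of the path. On the bonding measures: by bond order is meant the Wiberg bond order in the IAO basis, by charge the IAO charge.

The place to look on the way up is C5 and its two ring bonds. 27% into the stretch of the path in which the bonds change, the electronic energy at B3LYP-D3(BJ)/def2-SVP in the gas phase stands at 58.2 kcal/mol above the minimum at the reactant end of the path; C5-N2 is 1.87 Å long (bond order 0.69), N3-C5 is 1.61 Å long (1.00).

What does the top of the hill cost? The path passes over a barrier in electronic energy above the minimum at the reactant end of the path at B3LYP-D3(BJ)/def2-SVP in the gas phase that comes to 82.4 kcal/mol. A single-point check on the same geometries returns a barrier in electronic energy above the minimum at the reactant end of the path at ωB97M-V/def2-TZVP//B3LYP-D3(BJ)/def2-SVP in the gas phase that comes to 82.3 kcal/mol. Against that height, the blind forecast of 68.0 kcal/mol for the barrier in electronic energy above the minimum at the reactant end of the path at B3LYP-D3(BJ)/def2-SVP in the gas phase was 14.4 kcal/mol too low.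

Where along the bond changes does that top sit? The blind forecast that the transition state would be late holds: judged by how far the bond changes have come, the transition state is late.

Next, the sequence of the two cuts at C5. Here the forecast that N3-C5 would change before C5-N2 along the path has the numbers leaning against it: they put C5-N2 ahead, though not by enough on every measure for a firm call.

As for the overall form of the path, the forecast that the path would run in two stages does not hold: the path has a single stage.

What remains is the product end, where carbon monoxide is parting from the chain, and the thing to check is how much contact C5 keeps with N2 and N3. 99% into the stretch of the path in which the bonds change, the electronic energy at B3LYP-D3(BJ)/def2-SVP in the gas phase stands at 73.8 kcal/mol above the minimum at the reactant end of the path; C5-N2 is 2.61 Å long (bond order 0.07), N3-C5 is 2.52 Å long (0.08).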